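`C[c:8]1[cH:5][cH:2]c(=O)o[cH:3]1.FC(F)(F)[C:6]#[CH:4]>>C[C:8]1=[CH:5][C@@H:2]2C(=O)O[C@H:3]1[CH:4]=[C:6]2C(F)(F)F`

`C[c:8]1[cH:5][cH:2]c(=O)o[cH:3]1.c1coc([C:6]#[CH:4])c1>>C[C:8]1=[CH:5][C@H:2]2C(=O)O[C@@H:3]1[CH:4]=[C:6]2c1ccco1`

The pair shown is made of two reactions of a single class: from left to right as drawn, a Diels-Alder reaction of a 2-pyrone with an alkyne each time.

Both reactions start from the same pyrone: a six-membered ring of C2, C5, C8, C3, a ring oxygen and a carbonyl carbon, with a methyl group on C8. C3 carries the ring oxygen, and C2 carries the carbonyl carbon. Its partner on the left-hand side is a terminal alkyne, with C4 as the end carrying hydrogen and C6 as the inner carbon. In the trifluoromethyl member, C6 carries a trifluoromethyl group. In the 2-furyl member, it carries a furan ring, joined through the ring carbon next to the furan oxygen.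

On the right-hand side of each reaction stands one molecule, a bridged bicyclic lactone. C2 and C3 are its bridgeheads, and three two-atom bridges link them: C5 and C8, C6 and C4, and the carbonyl carbon with the ring oxygen. Two bonds form, C2-C6 and C3-C4, and no bond is broken outright. C5-C8 rises to a double bond, C2-C5 and C8-C3 drop to single bonds, and the C6-C4 triple bond drops to a double bond. The one group that differs between the members sits directly on C6, an atom whose bonds change: on the left-hand side C6 is an alkyne carbon, and on the right-hand side it is an alkene carbon bound to C2 and C4.

The four numbers rest on the structures optimised at B3LYP-D3(BJ)/def2-SVP; both reaction energies are defined alike: the difference between the separate, relaxed molecules of the two sides, with the left-hand side subtracted; which member has the lower, that is the more negative, reaction energy is said only for differences above 1.0 kcal/mol; what is compared throughout is the electronic reaction energy in the gas phase.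

For the reaction energy at B3LYP-D3(BJ)/def2-SVP the calculation returns -45.9 kcal/mol for the trifluoromethyl member and -42.1 kcal/mol for the 2-furyl member, so that the trifluoromethyl member lies 3.8 kcal/mol lower.

At B3LYP-D3(BJ)/def2-TZVP the trifluoromethyl member shows a reaction energy of -38.6 kcal/mol, the 2-furyl member one of -35.6 kcal/mol; the difference comes to 3.0 kcal/mol, and the lower value belongs to the trifluoromethyl member.

On paper, the 2-furyl member's reaction forwards and the trifluoromethyl member's backwards add up to an exchange, whose energy is the 2-furyl member's reaction energy less the trifluoromethyl member's.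

The shifts from B3LYP-D3(BJ)/def2-SVP to B3LYP-D3(BJ)/def2-TZVP are +7.3 kcal/mol (the trifluoromethyl member) and +6.5 kcal/mol (the 2-furyl member); the difference reads +3.8 kcal/mol at B3LYP-D3(BJ)/def2-SVP and +3.0 kcal/mol at B3LYP-D3(BJ)/def2-TZVP and so changes by 0.8 kcal/mol.

For 533 pairs from 315 reactions of the class, the median sizes are 7.0 kcal/mol for the shift of a reaction energy and 0.5 kcal/mol for the change of a difference; in eight pairs out of ten the change stays at 1.0 kcal/mol or less; 414 pairs can be ranked at B3LYP-D3(BJ)/def2-SVP, and at B3LYP-D3(BJ)/def2-TZVP the ranking is unchanged in 377, reversed in none and lost, as too close, in 37; this pair is part of that count.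

On a further pair from this class, the difference at B3LYP-D3(BJ)/def2-SVP is kept as the estimate at B3LYP-D3(BJ)/def2-TZVP, with 1.0 kcal/mol either way covering eight cases out of ten; the lower member stays the lower in 377 of 414 pairs that can be ranked; for a single reaction energy the median shift is 7.0 kcal/mol, two times the difference's 0.5 kcal/mol or more; whether either level is right in itself, these counts do not say.

Held against that rule, this pair's difference changes by 0.8 kcal/mol, within the rule's 1.0 kcal/mol; the ranking is the same both times: the trifluoromethyl member lies lower at B3LYP-D3(BJ)/def2-SVP and at B3LYP-D3(BJ)/def2-TZVP.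

How often such an estimate holds was counted on some computed cases of the class; for further cases it may hold less often.

With the geometries unchanged, a better level, ωB97M-V/def2-TZVP, gives reaction energies of -47.7 kcal/mol for the trifluoromethyl member and -44.1 kcal/mol for the 2-furyl member.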